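`N#Cc1ccc(/[N:3]=[CH:7]/[CH:1]=[N+:5]=[N-:2])cc1`

Take N3-N2, the one bond that has to be made here, and ask what has to be broken in `N#Cc1ccc(/[N:3]=[CH:7]/[CH:1]=[N+:5]=[N-:2])cc1>>N#Cc1ccc(-[n:3]2[cH:7][cH:1][n:5][n:2]2)cc1`. The step drawn here, read from left to right, is a ring closure of an alpha-diazoimine to a 1,2,3-triazole. What has to be broken outright? No bond does, and no atom leaves its partner. What does the reactant look like? You have an open chain: N3 is double-bonded to C7, C7 is single-bonded to C1, C1 is double-bonded to N5, and N5 is double-bonded to the terminal nitrogen N2. N5 carries a formal positive charge and N2 a formal negative charge, whereas the product has no formal charge. What sits on the reacting atoms? N3 bears a benzene ring with a cyano group para to it, C7 and C1 bear one hydrogen each, and N5 and N2 bear no substituent. Now join N2 to N3, and you have a five-membered ring of three nitrogens and two carbons. In that ring as drawn, N3-C7 and C1-N5 drop to single bonds and C7-C1 rises to a double bond. A barrier is counted from the minimum at the reactant end of the path; barriers are told in electronic energy, at B3LYP-D3(BJ)/def2-SVP; the geometries are those optimised in the gas phase, and a solvent model enters by single-point energies on them. In the gas phase this step's barrier is 7.7 kcal/mol; in a conductor-like polarizable continuum model of acetonitrile it is 8.7 kcal/mol; that makes a shift of +1.0 kcal/mol. Across the 39 steps counted in this class, the median shift of the barrier is +0.8 kcal/mol; eight of ten lie between +0.7 kcal/mol and +1.0 kcal/mol; this step is one of the counted; it lies at the upper edge of that span. For a further step that belongs to this class, its barrier in the gas phase plus 0.8 kcal/mol stands for the one in the conductor-like model of acetonitrile, in most cases within 0.2 kcal/mol, the span's greatest distance from the median; no error of a continuum model is in that margin, only the spread of the shift. This step's barrier by the rule is 7.7 kcal/mol plus 0.8 kcal/mol, which is 8.5 kcal/mol, beside 8.7 kcal/mol computed in the conductor-like model of acetonitrile, a distance of 0.2 kcal/mol, inside the margin; without the 0.8 kcal/mol of the rule the gap is 1.0 kcal/mol.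

How often such an estimate holds was counted on some computed cases of the class; for further cases it may hold less often.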